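Student: Can you take me along the path of this reaction: `C[C@:4]12C[C@@H]([N+](=O)[O-])[C@H:3]([N:5]=[N:9]1)[N:6]=[N:2]2>>C[C:4]1=[N:9][N:5]=[CH:3][C@H]([N+](=O)[O-])C1.[N:6]#[N:2]`?

Tutor: Two bonds have to break, C4-N2 and N6-C3. Every other change in the drawing is a change of bond order between atoms that are already bonded. Start with the reactant, `C[C@:4]12C[C@@H]([N+](=O)[O-])[C@H:3]([N:5]=[N:9]1)[N:6]=[N:2]2`. C4 carries the methyl group, C3 carries a hydrogen, and these two carbons are the bridgeheads of a bicycle. Three bridges run between them. In one, N9 is bonded to C4 and N5 to C3, and N5 and N9 share a double bond. In another, N2 is bonded to C4 and N6 to C3, and N2 and N6 also share a double bond. The third bridge has two carbons: a methylene on C4 and, next to C3, the carbon that bears the nitro group. Any two bridges make a six-membered ring.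

Loss of C4-N2 and N6-C3 frees the N2 and N6 pair as `[N:6]#[N:2]`, where N2-N6 is a triple bond. What remains is a single six-membered ring, `C[C:4]1=[N:9][N:5]=[CH:3][C@H]([N+](=O)[O-])C1`, built from C4, N9, N5, C3 and the two carbons of the third bridge. In that ring C4-N9 rises to a double bond, C3-N5 rises to a double bond, and N5-N9 drops to a single bond.

The step drawn here, read from left to right, is a retro-Diels-Alder loss of dinitrogen from the bicyclic adduct of an azine and an alkene.

Now we can walk the path. What follows is electronic energy at B3LYP-D3(BJ)/def2-SVP in the gas phase wherever nothing else is named, with each barrier counted from the minimum at the reactant end of the path. Bond orders are Wiberg bond orders in the IAO basis.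

Where does the transition state lie? The transition state comes at 29% of the stretch of the path in which the bonds change. Look at C4-N2 and N6-C3 there: at 29% of the stretch of the path in which the bonds change the electronic energy at B3LYP-D3(BJ)/def2-SVP in the gas phase is 8.3 kcal/mol above the minimum at the reactant end of the path, with C4-N2 at 1.80 Å (bond order 0.56), N6-C3 at 1.80 Å (0.58).

How far have these two bonds come at that point? The two breaking bonds have made 40% of their change in bond order at the transition state, on average: by that measure (under 40% early, over 60% late) it is central; where it lies on the way, in per cent of the stretch, is another measure.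

How high is the climb? It comes out as a barrier of 8.3 kcal/mol in electronic energy above the minimum at the reactant end of the path at B3LYP-D3(BJ)/def2-SVP in the gas phase. Beside it stands a barrier of 11.4 kcal/mol in electronic energy above the minimum at the reactant end of the path at ωB97M-V/def2-TZVP//B3LYP-D3(BJ)/def2-SVP in the gas phase.

Do C4-N2 and N6-C3 change together or one after the other? Along the path C4-N2 and N6-C3 change together.

The atoms to watch from here are N2 and N6, the pair that leaves as dinitrogen. Take C4-N2 and N6-C3 once more: at 97% of the stretch of the path in which the bonds change the electronic energy at B3LYP-D3(BJ)/def2-SVP in the gas phase is 21.6 kcal/mol below the minimum at the reactant end of the path, with C4-N2 at 2.42 Å (bond order 0.05), N6-C3 at 2.46 Å (0.06).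

At 97% of that stretch the path is not yet at its end: the energy there lies 16.0 kcal/mol above the minimum at the product end of the path. The step has a -37.6 kcal/mol reaction energy in electronic energy between the minima at the two ends of the path at B3LYP-D3(BJ)/def2-SVP in the gas phase.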